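The bonds to be made and broken stand in the drawn reaction `COc1ccccc1[C:1](=[S:9])[O:6][c:3]1ccccc1>>COc1ccccc1[C:1]([S:9][c:3]1ccccc1)=[O:6]`: C3-S9 forms and C3-O6 breaks.

As drawn, from left to right, this step is a 1,3 shift of an aryl group from oxygen to sulfur in O-aryl thiono compounds.

What is the molecule on the left? The reactant, `COc1ccccc1[C:1](=[S:9])[O:6][c:3]1ccccc1`, is a thiono ester. C1 carries a double bond to S9 and a single bond to O6, and its third neighbour is a carbon of a benzene ring. That ring bears a methoxy group on the ring carbon directly adjacent to the one attached to C1. O6 bridges C1 and C3, and S9 has C1 as its sole neighbour.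

What is the molecule on the right? The product, `COc1ccccc1[C:1](=[O:6])[S:9][c:3]1ccccc1`, is a thioester and an isomer of the reactant. S9 is now the bridge between C1 and C3, and O6 is a terminal oxygen with C1 as its sole neighbour.

What happens at the centre of the group, between C1 and its two heteroatoms? In the drawing, O6-C1 rises to a double bond, and C1-S9 drops to a single bond.

What sits at C3, the atom that passes from O6 to S9? C3 is a carbon of a benzene ring with no substituent apart from the heteroatom. It bears no hydrogen, and its two ring neighbours are aromatic carbons, each bearing one hydrogen.

Both levels are run on one set of geometries, from B3LYP-D3(BJ)/def2-SVP; each reaction energy is taken between the reactant and the product, each at its lowest located minimum; the energies are electronic, in the gas phase.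

This step's reaction energy is -11.7 kcal/mol at B3LYP-D3(BJ)/def2-SVP and -12.3 kcal/mol at ωB97M-V/def2-TZVP: a shift of -0.6 kcal/mol.

For this class (253 counted steps), shifts run from -1.9 kcal/mol to -1.0 kcal/mol in eight cases of ten, with a median of -1.4 kcal/mol; this step, one of those counted, lies over that span.

For a further step in this class, the reaction energy at ωB97M-V/def2-TZVP is estimated as the one at B3LYP-D3(BJ)/def2-SVP less 1.4 kcal/mol, allowing 0.5 kcal/mol (how far that span reaches from its median); the margin is on the shift between the two levels alone, not on how accurate either level is.

For this step the rule yields -11.7 kcal/mol less 1.4 kcal/mol, that is -13.1 kcal/mol; at ωB97M-V/def2-TZVP the calculation gives -12.3 kcal/mol, 0.8 kcal/mol away, outside the margin; taken over unchanged, the value at B3LYP-D3(BJ)/def2-SVP would lie 0.6 kcal/mol from the one at ωB97M-V/def2-TZVP: closer than the rule's estimate.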